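Let us begin with what is drawn: `O=[S@:6]1[CH2:3][CH:9]=[CH:1][C@@H:8](c2ccc(Br)cc2)[O:4]1>>O=[S:6]=[O:4].Brc1ccc(/[CH:8]=[CH:1]/[CH:9]=[CH2:3])cc1`. The ring has six atoms: S6, C3, C9, C1, C8 and O4. C8 carries the bromophenyl group and is bonded to O4. S6 carries a second oxygen outside the ring and is bonded to C3, a methylene end. C9 and C1 share the ring double bond, and C1 is joined to C8.

As drawn, from left to right, this step is a retro-hetero-Diels-Alder loss of sulfur dioxide from a sultine to a diene.

So C3-S6 and C8-O4 break. C3-C9 and C1-C8 each rise to a double bond, C9-C1 drops to a single bond, and O4-S6 rises to a double bond. At the transition state the reacting atoms form a ring of six atoms, and the shape is endo.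

What height should we write beside this step? The forecaster reasoned that the aryl ring on C8 would delocalize any charge or radical character as C8-O4 breaks. It reasoned that the barrier should sit below that of a bare ring. The forecaster judged the bonds from carbon to the sulfinyl unit to be weak and the released sulfur dioxide to be very stable. And the two ends of the step? The forecaster reasoned that two sigma bonds lost against one new carbon-carbon pi bond and a stronger sulfur-oxygen bond would leave the products above the reactant. Conjugation of the aryl ring with the new diene should reduce that climb.

Now we want a height for the saddle point. What follows is electronic energy at ωB97M-V/def2-TZVP on geometries from B3LYP-D3(BJ)/def2-SVP in the gas phase wherever nothing else is named, with each barrier counted from the reactant at its lowest located minimum. The calculation finds a barrier in electronic energy above the reactant at its lowest located minimum at ωB97M-V/def2-TZVP//B3LYP-D3(BJ)/def2-SVP in the gas phase that comes to 19.8 kcal/mol. The blind forecast of 18.0 kcal/mol for the barrier in electronic energy above the reactant at its lowest located minimum at ωB97M-V/def2-TZVP//B3LYP-D3(BJ)/def2-SVP in the gas phase was 1.8 kcal/mol too low, which counts as a hit.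

Where do we count from? The reactant end of the path is a starting point of its own, and from that minimum we get a barrier in electronic energy above the minimum at the reactant end of the path at ωB97M-V/def2-TZVP//B3LYP-D3(BJ)/def2-SVP in the gas phase that comes to 19.8 kcal/mol.

Let us turn to the level of theory. With the saddle point and the minima on both sides kept as optimised at B3LYP-D3(BJ)/def2-SVP, the barrier in electronic energy above the reactant at its lowest located minimum in the gas phase comes to 16.4 kcal/mol at B3LYP-D3(BJ)/def2-SVP, 23.9 kcal/mol at M06-2X/6-31G(d), 19.8 kcal/mol at M06-2X/def2-TZVP and 19.8 kcal/mol at ωB97M-V/def2-TZVP. Taking the shifts one at a time, in electronic energy in the gas phase, the change from B3LYP-D3(BJ)/def2-SVP to M06-2X/6-31G(d)//B3LYP-D3(BJ)/def2-SVP raises the barrier, counted from the reactant at its lowest located minimum, by 7.5 kcal/mol. Likewise, in electronic energy in the gas phase, the change from B3LYP-D3(BJ)/def2-SVP to M06-2X/def2-TZVP//B3LYP-D3(BJ)/def2-SVP raises the barrier, counted from the reactant at its lowest located minimum, by 3.4 kcal/mol.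

Where does the step lead? The path ends at a reaction energy in electronic energy between the minima at the two ends of the path at ωB97M-V/def2-TZVP//B3LYP-D3(BJ)/def2-SVP in the gas phase that comes to 3.0 kcal/mol. Beside it we write a reaction energy in electronic energy between the minima at the two ends of the path at B3LYP-D3(BJ)/def2-SVP in the gas phase that comes to 4.4 kcal/mol. We add a reaction energy in electronic energy between the separate, relaxed molecules of the two sides at ωB97M-V/def2-TZVP//B3LYP-D3(BJ)/def2-SVP in the gas phase that comes to 5.5 kcal/mol. The blind forecast of 6.0 kcal/mol for the reaction energy in electronic energy between the separate, relaxed molecules of the two sides at ωB97M-V/def2-TZVP//B3LYP-D3(BJ)/def2-SVP in the gas phase was 0.5 kcal/mol too high, which counts as a hit.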